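`C[CH:7]=[N+:1]=[N-:5].CN(C)C(=O)C[C:8]#[CH:2]`

C7-C2 and N5-C8 are the two bonds to make in `C[CH:7]=[N+:1]=[N-:5].CN(C)C(=O)C[C:8]#[CH:2]>>CN(C)C(=O)C[C:8]1=[CH:2][C@@H:7](C)[N:1]=[N:5]1`, and no bond has to break outright. The partner on the left is diazoethane: C7 carries one methyl group and one hydrogen and is double-bonded to N1, the middle nitrogen with the formal plus charge, and N5 is the end nitrogen with the formal minus charge. The other partner is a terminal alkyne with a dimethylamide group on its side chain: C2 is the end carbon, with its hydrogen, and C8 is the inner carbon, linked through one methylene group to the amide carbonyl carbon. So the methyl group sits on a reacting carbon of the diazo partner, and the methylene group sits on the alkyne carbon that pairs with N5. Across the reaction C7-N1 drops to a single bond, and C2-C8 drops from triple to double. The product has a new five-membered ring. In it C7 is a stereocentre, C2 and C8 share the carbon-carbon double bond, and N1 and N5 share the nitrogen-nitrogen double bond.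

31 reactions that we have computed ourselves make up a card (the numbers of one class's reactions, counted together) of this reaction's class: each is, as drawn, a 1,3-dipolar cycloaddition of a diazo compound to an alkyne; all of them pair a diazo compound with a terminal alkyne; where a reaction has more than one path, the card counts the one that bonds the substituted carbon of the alkyne to the nitrogen end of the dipole. Electronic energies throughout, at ωB97M-V/def2-TZVP//B3LYP-D3(BJ)/def2-SVP in the gas phase; barriers are measured from the separated molecules. The barriers on the card centre on a median of 15.5 kcal/mol and, for eight of ten, stay between 10.4 kcal/mol and 18.7 kcal/mol. As an estimate for a member left out, the median of the others has a mean absolute error of 2.5 kcal/mol; for 55% of the members it lies within two kcal/mol. The other members' median gives this reaction 15.6 kcal/mol. 13.9 kcal/mol is the barrier from this reaction's own calculation. That lies inside the span of the card's middle eight tenths. Estimate and calculation lie 1.7 kcal/mol apart, the estimate too high; on the mean the card errs by 2.5 kcal/mol, so this miss is the smaller. At the saddle point, C7-C2: between 2.17 Å and 2.25 Å in eight of ten of the card's reactions, 2.22 Å by the card's estimate, 2.24 Å in the calculation; N5-C8: between 2.26 Å and 2.41 Å in eight of ten of the card's reactions, 2.34 Å by the card's estimate, 2.39 Å in the calculation.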